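Which groups sit on the reacting atoms? The structures as drawn carry the answer: `C[C:1]1=[CH:9][CH2:5][S:6](=O)(=O)[C@H:8]1C>>C/[C:1]([CH:9]=[CH2:5])=[CH:8]/C.O=[S:6]=O`.

As drawn, from left to right, this step is a cheletropic loss of sulfur dioxide from a 3-sulfolene to a diene.

What does the reactant look like? It is a single ring of five atoms, S6, C5, C9, C1 and C8, and the four carbons form an unbroken chain from C5 to C8 whose two ends are both bonded to S6. S6 bears two doubly bonded oxygens beside its two ring carbons.

What sits on each carbon? C5 is a methylene group, with two hydrogens and bonds to S6 and C9. C9 bears one hydrogen and shares the ring's one double bond with C1. C1 bears a methyl group. C8 bears one hydrogen and a second methyl group, and it is the one stereocentre drawn. The two carbons on sulfur therefore differ as drawn: C5 has hydrogens alone beyond its ring bonds, while C8 has a methyl group as well.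

Which bonds break? C5-S6 breaks, and C8-S6 breaks in the same step. No bond forms between atoms that were apart in the reactant.

Which bonds change their order? C5-C9 rises to a double bond. C1-C8 rises to a double bond. C9-C1 drops to a single bond. The bonds to the two methyl groups and the two sulfur-oxygen bonds are drawn the same on both sides.

What comes out? One molecule gives two: the open-chain diene `[CH2:5]=[CH:9]/[C:1](C)=[CH:8]\C` and sulfur dioxide, `O=[S:6]=O`. The ring is gone, and the diene has its new double bonds C5-C9 and C1-C8 joined through C9-C1. C5 now ends the chain as a methylene group, C8 is a doubly bonded carbon and no longer a stereocentre, and S6 bears its two oxygens and no carbon.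

B3LYP-D3(BJ)/def2-SVP for energies, geometries and harmonic frequencies alike, an ideal gas at 298.15 K and 1 atm; in this class one molecule passes through the saddle point, and barriers count from the reactant at its lowest located minimum. Added here are the changes in zero-point energy and thermal enthalpy and the entropy term, which is minus the temperature times the change in entropy. In electronic energy 23.7 kcal/mol, in free energy 21.3 kcal/mol: this reaction's correction comes to -2.4 kcal/mol. The entropy term alone comes to -0.8 kcal/mol: a single molecule keeps its translation and nearly all its rotation on the way to the saddle point. Four in five of 488 counted reactions of the class show a correction from -3.3 kcal/mol to -1.8 kcal/mol, median -2.6 kcal/mol; here it lies inside that range. For a further reaction of the class: its electronic barrier less 2.6 kcal/mol, margin 0.8 kcal/mol: enough in at least four of five counted reactions. What the median correction gives here, 21.1 kcal/mol, misses the computed 21.3 kcal/mol by 0.2 kcal/mol: inside the margin. B3LYP-D3(BJ)/def2-SVP puts this step's electronic barrier too low: on the same geometries ωB97M-V/def2-TZVP gives 38.5 kcal/mol.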